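`FC(F)(F)[C:7]#[N+:2][CH-:9][C:8]1=[C:4]([CH3:3])CCCC1>>FC(F)(F)/[CH:7]=[N:2]/[CH:9]=[C:8]1/CCCC[C:4]1=[CH2:3]`

`CC[C:7]#[N+:2][CH-:9][C:8]1=[C:4]([CH3:3])CCCC1>>CC/[CH:7]=[N:2]/[CH:9]=[C:8]1/CCCC[C:4]1=[CH2:3]`

One class holds both reactions shown: taken from left to right as drawn, either one is a [1,6] shift of hydrogen from a methyl group, cis to the dipole on the far carbon of the vinyl group, to the nitrile carbon of a C-vinyl nitrile ylide, giving a 2-azatriene.

One group is swapped and that is the whole difference between the two drawings: C7 carries a trifluoromethyl group in the trifluoromethyl member and an ethyl group in the ethyl member. On the left-hand side of each reaction stands the nitrile ylide. C7 is triply bonded to N2, N2 carries the positive charge, and C9 carries the negative charge. C9 is joined to the ring carbon C8, C8 is double-bonded to the ring carbon C4, and C4 bears the methyl carbon C3, which holds H3. On the right-hand side of each reaction stands the neutral azatriene. The same bonds change in both members. The C7-H3 bond forms and the C3-H3 bond breaks. C3-C4 rises to a double bond, which makes C3 a methylene end on the ring. C8-C9 rises to a double bond, and C4-C8 drops to a single bond. The triple bond at C7 is a double bond on the right-hand side. On both sides of each reaction the changed group sits directly on C7, an atom whose bonds change, and C7 is the atom that takes on H3.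

Only the level changes; the reaction energies stay electronic and in the gas phase; lower means further towards the negative; at 1.0 kcal/mol or less apart, two reaction energies are too close to call; the structures of reactants and products were optimised once, at B3LYP-D3(BJ)/def2-SVP, and both levels use them; one definition serves both members: right-hand side less left-hand side, taken between the reactant and the product, each at its lowest located minimum.

The reaction energies at M06-2X/def2-TZVP are -21.8 kcal/mol (the trifluoromethyl member) and -23.4 kcal/mol (the ethyl member): the ethyl member is lower in reaction energy by 1.6 kcal/mol.

At ωB97M-V/def2-TZVP the reaction energy of the trifluoromethyl member is -23.0 kcal/mol and that of the ethyl member -25.3 kcal/mol; the difference comes to 2.3 kcal/mol, and the lower value belongs to the ethyl member.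

On paper, the ethyl member's reaction forwards and the trifluoromethyl member's backwards add up to an exchange, whose energy is the ethyl member's reaction energy less the trifluoromethyl member's.

Putting ωB97M-V/def2-TZVP in place of M06-2X/def2-TZVP shifts the trifluoromethyl member's reaction energy by -1.2 kcal/mol and the ethyl member's by -1.9 kcal/mol; that takes the difference from -1.6 kcal/mol to -2.3 kcal/mol: a change of 0.7 kcal/mol.

The count for this class covers 123 pairs built from 113 reactions: 0.4 kcal/mol is the median size of a difference's change, 1.0 kcal/mol that of a reaction energy's shift; in eight pairs out of ten the change is 0.6 kcal/mol or less; ranking is possible at M06-2X/def2-TZVP for 85 pairs: at ωB97M-V/def2-TZVP the ranking comes out the same in 70, opposite in none, too close to call in 15; the pairs counted for the class include this pair.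

On a further pair from this class, take the difference as it stands at M06-2X/def2-TZVP and use that value at ωB97M-V/def2-TZVP: eight pairs out of ten stay within 0.6 kcal/mol; the ranking is kept in 70 of 85 ranked pairs; single reaction energies are shifted at least twice as much, 1.0 kcal/mol against 0.4 kcal/mol in the median; what is measured is the change of level, not the error of either level.

In this pair the difference changes by 0.7 kcal/mol, outside the rule's 0.6 kcal/mol; the ranking is the same both times: the ethyl member lies lower at M06-2X/def2-TZVP and at ωB97M-V/def2-TZVP.

How often such an estimate holds was counted on some computed cases of the class; for further cases it may hold less often.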